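The groups on and next to the reacting atoms can be read off the reaction as drawn, `N#Cc1ccc([C:1]#[C:4][CH2:7][O:3][CH:2]=[CH2:8])cc1>>N#Cc1ccc([C:1]([CH2:8][CH:2]=[O:3])=[C:4]=[CH2:7])cc1`. As drawn, from left to right, this step is a propargyl Claisen-type [3,3]-sigmatropic rearrangement to an allene. In the reactant, six atoms make up an unbranched chain: C1, C4, C7, O3, C2 and C8. C1 and C4 are the two carbons of the alkyne, C7 is a methylene group, O3 is an ether oxygen, and C2 and C8 are the two carbons of a vinyl group, with C8 as its terminal methylene. The one substituent on this chain other than hydrogen stands on C1: a phenyl ring, joined to C1 through one ring carbon, with a cyano group at the para position. C4 bears no hydrogen and no substituent; its neighbours are C1 and C7. C7 carries two hydrogens, C2 one and C8 two. O3 links C7 to C2.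

Reactant and product are isomers: no atom enters or leaves. One new bond forms, C8-C1, which joins the two ends of the chain. One bond breaks, O3-C7, which opens the chain at the oxygen. The other four bonds of the chain change order as drawn. C2-O3 rises to a double bond, and O3 becomes the oxygen of an aldehyde group, with C2 as its carbon, still bearing its one hydrogen. C8-C2 drops to a single bond, which leaves C8 as a methylene group between C2 and C1. C7-C4 rises to a double bond, and C4-C1 goes from triple to double, so C1, C4 and C7 make up the allene, with C4 as its middle carbon and C7 as its terminal methylene group. In the product, C1 has three neighbours: the ring carbon, C8 and C4. The phenyl ring and the cyano group stand unchanged on both sides of the reaction. At the saddle point the reacting atoms form a ring of six atoms, and C8-C1 and O3-C7 both belong to that ring.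

Energies are electronic, at B3LYP-D3(BJ)/def2-SVP in the gas phase, counted from the minimum at the reactant end of the path; how far a bond has come means the share made of its change in Wiberg bond order between the path's two ends. 28.1 kcal/mol up to the saddle point, -21.3 kcal/mol from end to end of the path. The saddle point has C8-C1 at 2.20 Å (bond order 0.34) and O3-C7 at 1.79 Å (bond order 0.52). There the two forming and breaking bonds have come 40% of their way on the mean; in its class, 120 steps computed alike, the median is 38% and eight of ten lie between 32% and 41%: this step lies at the upper edge of that span, within a point of its end. Of these steps the half with a reaction energy of -24.9 kcal/mol or under has its saddle points at a median of 37%, the other half at 40%: in this class the bonds have come less far at the saddle points of the more downhill steps; this step is of the less downhill half. Beside two other classes computed alike, from the most downhill on, each with its median reaction energy and the median of how far the bonds have come at its saddle points: an addition of a singlet carbene to an alkyne (a cyclopropene forms), 45 steps: -66.8 kcal/mol, 26%; this step's class, 120 steps: -24.9 kcal/mol, 38%; an electrocyclic ring opening of a cyclobutene, 210 steps: -9.5 kcal/mol, 45%. A next step of this step's class has 6 points to allow for around the class's median: eight of ten or more of its steps keep within that; less far the more downhill that next step is.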